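The forecast discussed here rests on the structures, the bonds that change, the level of theory, the medium and the question asked; no number of the calculation entered it. The step as drawn is `[BH3-:6][NH3+:7].N#Cc1cccc([C:9](C(F)(F)F)=[O:8])c1>>[BH2:6][NH2:7].N#Cc1cccc([C@@H:9](C(F)(F)F)[OH:8])c1`. As drawn, from left to right, this step is a transfer of two hydrogens from an amine borane to a carbonyl group. Partner A is `[BH3-:6][NH3+:7]`, which bears H7, H6, B6 and N7, and partner B is `N#Cc1cccc([C:9](=[O:8])C(F)(F)F)c1`, which bears O8 and C9.

Boron and nitrogen are bonded in partner A, with a formal charge on each as drawn, and B6 and N7 remain bonded in the product, which carries no formal charge on either atom. In partner B, the carbonyl carbon C9 bears the trifluoromethyl group and the aromatic ring, and the cyano group stands meta to C9 on that ring. In the drawn step, H6 passes from B6 to C9 and H7 passes from N7 to O8. H7-O8 and H6-C9 form, H7-N7 and B6-H6 break, and C9-O8 drops to a single bond.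

From these structures the forecaster reasoned that the trifluoromethyl group and the cyano-bearing ring would draw electron density from C9. It expected C9 to be an eager acceptor of the hydride, and it expected that transfer to lead. The forecaster reasoned that the same pull would leave O8 a poor base. It thought that the proton on N7 would have scant reason to move until the hydride had built negative charge on oxygen. It expected H7 to stay close to its normal distance from N7 and to remain distant from O8. The forecaster concluded that so active an acceptor should bring the transition state early. It reasoned that the same activation should ease the barrier.

In the calculation, the path has a single stage, and the saddle point between its ends carries a single imaginary frequency of 554i cm-1. Of the stretching of the four forming and breaking bonds in the imaginary mode, H6-C9 makes up 58%, while of the stretching of the four forming and breaking bonds in the imaginary mode, H7-N7 makes up 6%.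

The energies of the step come next, and for these, barriers are counted from the complex of the two partners; unless something else is named they are given in free energy (low modes after Grimme, 1 M), in the gas phase, at ωB97M-V/def2-TZVP//B3LYP-D3(BJ)/def2-SVP. The step comes with a reaction energy in free energy (low modes after Grimme, 1 M) between the minima at the two ends of the path at ωB97M-V/def2-TZVP//B3LYP-D3(BJ)/def2-SVP in the gas phase that comes to -23.9 kcal/mol. How high does the saddle point stand above the complex? The barrier in free energy (low modes after Grimme, 1 M) above the complex of the two partners in the gas phase, always with the saddle point and the minima on both sides as optimised at B3LYP-D3(BJ)/def2-SVP, comes to 5.5 kcal/mol at B3LYP-D3(BJ)/def2-SVP, 8.4 kcal/mol at B3LYP-D3(BJ)/6-31G(d), 2.2 kcal/mol at PBE0-D3(BJ)/def2-SVP, 8.2 kcal/mol at ωB97X-D/def2-TZVP and 8.9 kcal/mol at ωB97M-V/def2-TZVP. The blind forecast of 15.0 kcal/mol for the barrier in free energy (low modes after Grimme, 1 M) above the complex of the two partners at ωB97M-V/def2-TZVP//B3LYP-D3(BJ)/def2-SVP in the gas phase came out 6.1 kcal/mol too high.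

What does each partner pay to reach the geometry of the saddle point? On that question, the electronic distortion energy of partner A at B3LYP-D3(BJ)/def2-SVP in the gas phase, 15.2 kcal/mol, is larger than that of partner B, 13.8 kcal/mol. Against this cost stands an electronic interaction energy of -34.4 kcal/mol between the two distorted partners at the transition state at B3LYP-D3(BJ)/def2-SVP in the gas phase. For the frontier orbitals of the separate partners, the gap from the HOMO of partner A to the LUMO of partner B at B3LYP-D3(BJ)/def2-SVP, 4.4 eV, is smaller than the gap from the HOMO of partner B to the LUMO of partner A at B3LYP-D3(BJ)/def2-SVP, 8.2 eV.

The geometry comes next, with the bond between N7 and H7. The optimised path has H7-N7 measuring 1.03 Å at the reactant end of the path and H7-N7 measuring 1.11 Å at the transition state. The forecast of 1.10 Å for H7-N7 came out 0.01 Å too short, which counts as a hit. The new partner of that hydrogen is O8, and the path closes with H7-O8 measuring 0.97 Å at the product end of the path, whereas the saddle point has H7-O8 measuring 1.46 Å at the transition state. For this distance, the forecast of 1.60 Å for H7-O8 came out 0.14 Å too long. The other moving hydrogen stands between B6 and C9 in that structure, with B6-H6 measuring 1.35 Å and H6-C9 measuring 1.43 Å. For scale, the path opens with B6-H6 measuring 1.23 Å at the reactant end of the path and closes with H6-C9 measuring 1.11 Å at the product end of the path.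

A second view of the saddle point comes from the bond orders, and the bond orders are of Wiberg's kind, in the IAO basis, at B3LYP-D3(BJ)/def2-SVP. The two bonds around H7 show a bond order of 0.67 for H7-N7 at the transition state and a bond order of 0.23 for H7-O8. The two bonds around H6 show a bond order of 0.54 for B6-H6 and a bond order of 0.38 for H6-C9. The carbon-oxygen bond and the bond between boron and nitrogen show a bond order of 1.42 for C9-O8 and a bond order of 0.89 for B6-N7. Set against the two ends of the path, H6-C9 has covered 40% of the way to its product bond order, and H7-O8 has covered 24% of the way to its product bond order. On the side of partner A, B6-H6 has covered 44% of the way to its product bond order, and H7-N7 has covered 23% of the way to its product bond order. For the whole set, the four forming and breaking bonds have made 33% of their change in bond order on average. On the position of the saddle point along the path, the blind forecast that the transition state would be early holds: the saddle point is early.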